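`Cl[C:5]1=[CH:6][CH:2]=[CH:4]C1.CNC(=O)[CH:9]=[CH2:8]`

Both reactions start from the diene `Cl[C:5]1=[CH:6][CH:2]=[CH:4]C1`, a five-membered ring that carries chlorine on C5, one end of the diene. C4 is the other end, and a methylene carbon closes the ring between them. The partner is an alkene with a carbonyl group on C9 and a methylene end at C8: `[CH2:8]=[CH:9]C(=O)NC` in the methylcarbamoyl member, `[CH2:8]=[CH:9]C=O` in the formyl member. Two bonds form, C5-C9 and C4-C8. In both members the transition state is exo, with the carbonyl group s-cis to the C8-C9 double bond and the reacting atoms in a ring of six atoms. The one change is the group on C9, an atom that forms a new bond: methylcarbamoyl in one member, formyl in the other.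

What should that change do to the barrier? The forecaster reasoned that the barrier would depend on how strongly the group on C9 activates the alkene. It argued that the formyl group has no donor atom conjugated into its carbonyl and should pull electron density from C8 and C9. It thought that the nitrogen lone pair of the methylcarbamoyl group would donate into the carbonyl and push density back toward the alkene. The forecaster concluded that the formyl member would have the lower barrier; it also guessed a size for the gap.

The level is ωB97M-V/def2-TZVP//B3LYP-D3(BJ)/def2-SVP in the gas phase and the energies are given in electronic energy, unless something else is named; a barrier is counted from the separated molecules. On the ranking of the two members, the blind forecast that the formyl member would have the lower barrier does not hold: the barrier in electronic energy above the separated molecules at ωB97M-V/def2-TZVP//B3LYP-D3(BJ)/def2-SVP in the gas phase for the formyl member, 13.8 kcal/mol, is higher than that for the methylcarbamoyl member, 12.6 kcal/mol. The blind forecast of 4.0 kcal/mol for the gap by which the formyl member would lie below the other, both barriers taken in electronic energy above the separated molecules at ωB97M-V/def2-TZVP//B3LYP-D3(BJ)/def2-SVP in the gas phase, came out 5.2 kcal/mol too large. From one member to the other, the barrier in electronic energy above the separated molecules at ωB97M-V/def2-TZVP//B3LYP-D3(BJ)/def2-SVP in the gas phase of the methylcarbamoyl member lies 1.2 kcal/mol below that of the formyl member.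

What differs at the saddle point, bond by bond? By bond order is meant the Wiberg bond order in the IAO basis, by charge the IAO charge, at B3LYP-D3(BJ)/def2-SVP. The group sits on C9. The bond to ask about next is C5-C9. C5-C9 at the transition state of the methylcarbamoyl member, 2.40 Å, is shorter than that bond at the transition state of the formyl member, 2.53 Å. Then comes C4-C8, at the methylene end of the alkene, where C4-C8 at the transition state of the methylcarbamoyl member, 2.09 Å, is longer than that bond at the transition state of the formyl member, 2.04 Å.

How do the two distances stand within each member? For the methylcarbamoyl member, C4-C8 at the transition state of the methylcarbamoyl member, 2.09 Å, is shorter than C5-C9, 2.40 Å. For the formyl member, C5-C9 at the transition state of the formyl member, 2.53 Å, is longer than C4-C8, 2.04 Å, and at the transition state of the formyl member, C5-C9 is less advanced than C4-C8.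

Where on the path do these structures stand, and what sits on the reacting carbons? The transition state is early in both members. As for charge, the two members are about the same in the charge on C5, the charge on C4, the charge on C9 and the charge on C8, all at the transition state.

Where does each member end up? The reaction energy in electronic energy between the separate, relaxed molecules of the two sides at ωB97M-V/def2-TZVP//B3LYP-D3(BJ)/def2-SVP in the gas phase for the methylcarbamoyl member, -33.1 kcal/mol, is lower than that for the formyl member, -30.0 kcal/mol.

Does the C5-C9 distance at the transition state go along with the barrier here?

In this pair the lower barrier in electronic energy above the separated molecules at ωB97M-V/def2-TZVP//B3LYP-D3(BJ)/def2-SVP in the gas phase goes with the shorter C5-C9 distance at the transition state.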